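The question is how high the barrier of the step `C[N-:3][N+:5]#[C:2]c1ccccc1.COC(=O)[C:7]#[N:6]>>COC(=O)[c:7]1[n:3](C)[n:5][c:2](-c2ccccc2)[n:6]1` stands, and which number carries that name. Two bonds have to be made, C2-N6 and N3-C7, and no drawn bond has to be broken outright. C2-N5 and N6-C7 are triple bonds in the reactants as drawn and ring bonds in the product. The product carries a five-membered ring. The phenyl ring stands on C2, the methyl group on N3 and the ester group on C7. The step drawn here, read from left to right, is a 1,3-dipolar cycloaddition of a nitrile imine to a cyano group.

How high does the saddle point stand above the complex of the two partners? How far does that height move with the kind of energy, and how far with the level of theory? Unless something else is named, an energy here is an electronic energy at ωB97M-V/def2-TZVP on geometries from B3LYP-D3(BJ)/def2-SVP in the gas phase and a barrier is counted from the complex of the two partners. The calculation gives a barrier of 9.6 kcal/mol above the complex of the two partners, in electronic energy at ωB97M-V/def2-TZVP//B3LYP-D3(BJ)/def2-SVP in the gas phase.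

The kinds of energy come first. With zero-point energy included, the step has a barrier of 9.6 kcal/mol above the complex of the two partners, in electronic energy with zero-point energy at ωB97M-V/def2-TZVP//B3LYP-D3(BJ)/def2-SVP in the gas phase. Enthalpy comes next, with a barrier of 8.8 kcal/mol above the complex of the two partners, in enthalpy at ωB97M-V/def2-TZVP//B3LYP-D3(BJ)/def2-SVP in the gas phase. Free energy in the harmonic treatment brings a barrier of 11.2 kcal/mol above the complex of the two partners, in free energy (harmonic, 1 atm) at ωB97M-V/def2-TZVP//B3LYP-D3(BJ)/def2-SVP in the gas phase. For the same step, going from electronic energy to free energy (harmonic, 1 atm) at B3LYP-D3(BJ)/def2-SVP in the gas phase raises the barrier, counted from the complex of the two partners, by 1.6 kcal/mol. The treatment of low modes after Grimme gives each vibration an entropy between that of a harmonic oscillator and that of a free rotor, the closer to the rotor the softer the vibration, while zero-point energy and enthalpy stay harmonic. With that treatment the step has a barrier of 10.6 kcal/mol above the complex of the two partners, in free energy (low modes after Grimme, 1 atm) at ωB97M-V/def2-TZVP//B3LYP-D3(BJ)/def2-SVP in the gas phase. Here too, going from electronic energy to free energy (low modes after Grimme, 1 atm) at B3LYP-D3(BJ)/def2-SVP in the gas phase moves the barrier, counted from the complex of the two partners, by 1.0 kcal/mol: the two values count as about the same. The standard state comes last among the kinds of energy. The harmonic treatment then gives a barrier of 11.2 kcal/mol above the complex of the two partners, in free energy (harmonic, 1 M) at ωB97M-V/def2-TZVP//B3LYP-D3(BJ)/def2-SVP in the gas phase. The low-mode treatment gives a barrier of 10.6 kcal/mol above the complex of the two partners, in free energy (low modes after Grimme, 1 M) at ωB97M-V/def2-TZVP//B3LYP-D3(BJ)/def2-SVP in the gas phase.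

Now the level of theory, on unchanged structures. Keeping the structures of the saddle point and of the minima on both sides as B3LYP-D3(BJ)/def2-SVP gave them, the barrier in electronic energy above the complex of the two partners in the gas phase is 8.6 kcal/mol at B3LYP-D3(BJ)/def2-SVP, 8.3 kcal/mol at B3LYP/6-31G(d), 10.7 kcal/mol at ωB97X-D/6-311+G(d,p), 10.9 kcal/mol at ωB97X-D/def2-TZVP and 9.6 kcal/mol at ωB97M-V/def2-TZVP. Shift by shift, set against B3LYP-D3(BJ)/def2-SVP, B3LYP/6-31G(d)//B3LYP-D3(BJ)/def2-SVP moves the barrier, counted from the complex of the two partners, by 0.3 kcal/mol: the two values count as about the same; both barriers are in electronic energy in the gas phase. In the next comparison, set against B3LYP-D3(BJ)/def2-SVP, ωB97X-D/6-311+G(d,p)//B3LYP-D3(BJ)/def2-SVP raises the barrier, counted from the complex of the two partners, by 2.1 kcal/mol; both barriers are in electronic energy in the gas phase. In the third comparison, set against B3LYP-D3(BJ)/def2-SVP, ωB97X-D/def2-TZVP//B3LYP-D3(BJ)/def2-SVP raises the barrier, counted from the complex of the two partners, by 2.3 kcal/mol; both barriers are in electronic energy in the gas phase.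

The step has a reaction energy that comes to -83.1 kcal/mol between the minima at the two ends of the path, in electronic energy at B3LYP-D3(BJ)/def2-SVP in the gas phase. It also has a reaction energy that comes to -87.9 kcal/mol between the minima at the two ends of the path, in electronic energy at ωB97M-V/def2-TZVP//B3LYP-D3(BJ)/def2-SVP in the gas phase.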